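The bonds to make and break stand in `CC(C)(C)[C:1]#[CH:4].C[BH:3]C>>CC(C)(C)[C:1](=[CH2:4])[B:3](C)C`: C1-B3 forms, C4-H3 forms and B3-H3 breaks. C1-C4 is drawn triple on the left and double on the right. C1 carries the tert-butyl group on both sides, B3 carries two methyl groups, and H3 starts on boron and ends on C4. As drawn, from left to right, this step is a hydroboration of an alkyne by a free monomeric borane, boron and hydrogen adding to one side over four centres.

A sceptic wants several things settled here. How high is the saddle point between the two ends, and what exactly is being counted when somebody names that height? Does the number stay put once vibrations enter, once the method changes, once a medium surrounds the molecules? A convention has to come first: energies are given in electronic energy at ωB97M-V/def2-TZVP//B3LYP-D3(BJ)/def2-SVP in the gas phase, unless something else is named, and a barrier is counted from the complex of the two partners. Counted that way, the step faces a 7.0 kcal/mol barrier in electronic energy above the complex of the two partners at ωB97M-V/def2-TZVP//B3LYP-D3(BJ)/def2-SVP in the gas phase.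

That figure treats the nuclei as motionless, so what does zero-point energy do to it? The calculation arrives at an 8.3 kcal/mol barrier in electronic energy with zero-point energy above the complex of the two partners at ωB97M-V/def2-TZVP//B3LYP-D3(BJ)/def2-SVP in the gas phase.

What about enthalpy? The step then shows a 6.9 kcal/mol barrier in enthalpy above the complex of the two partners at ωB97M-V/def2-TZVP//B3LYP-D3(BJ)/def2-SVP in the gas phase.

And free energy, the quantity a rate argument asks for? Here the computed step has an 11.4 kcal/mol barrier in free energy (harmonic, 1 atm) above the complex of the two partners at ωB97M-V/def2-TZVP//B3LYP-D3(BJ)/def2-SVP in the gas phase.

That free energy still depends on how soft vibrations are handled. The treatment of low modes after Grimme gives each vibration an entropy between that of a harmonic oscillator and that of a free rotor, the softer the vibration, the closer to the rotor, while zero-point energy and enthalpy stay harmonic. This treatment brings a 10.3 kcal/mol barrier in free energy (low modes after Grimme, 1 atm) above the complex of the two partners at ωB97M-V/def2-TZVP//B3LYP-D3(BJ)/def2-SVP in the gas phase.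

Does the standard state matter as well? The harmonic treatment now comes to an 11.4 kcal/mol barrier in free energy (harmonic, 1 M) above the complex of the two partners at ωB97M-V/def2-TZVP//B3LYP-D3(BJ)/def2-SVP in the gas phase. The treatment after Grimme comes to a 10.3 kcal/mol barrier in free energy (low modes after Grimme, 1 M) above the complex of the two partners at ωB97M-V/def2-TZVP//B3LYP-D3(BJ)/def2-SVP in the gas phase.

Now the method itself comes under question: what do other levels report for these very structures? Keeping the structures of the saddle point and of the minima on both sides as B3LYP-D3(BJ)/def2-SVP gave them, the barrier in electronic energy above the complex of the two partners in the gas phase is 6.9 kcal/mol at B3LYP-D3(BJ)/def2-SVP, 7.3 kcal/mol at B3LYP-D3(BJ)/6-31G(d), 8.1 kcal/mol at ωB97X-D/6-311+G(d,p), 8.1 kcal/mol at ωB97X-D/def2-TZVP and 7.0 kcal/mol at ωB97M-V/def2-TZVP.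

One question remains about the barrier: what does a surrounding continuum do to it? Going from the gas phase to the SMD (solvation model based on density) continuum model of acetonitrile at B3LYP-D3(BJ)/def2-SVP, in electronic energy, moves the barrier, counted from the complex of the two partners, by 0.5 kcal/mol, which counts as about the same. Going from the gas phase to the SMD (solvation model based on density) continuum model of toluene at B3LYP-D3(BJ)/def2-SVP, in electronic energy, moves the barrier, counted from the complex of the two partners, by 0.3 kcal/mol, which counts as about the same.

Where does the step lead? The step has a reaction energy in electronic energy between the minima at the two ends of the path at B3LYP-D3(BJ)/def2-SVP in the gas phase that comes to -42.8 kcal/mol. The step also has a reaction energy in electronic energy between the minima at the two ends of the path at ωB97M-V/def2-TZVP//B3LYP-D3(BJ)/def2-SVP in the gas phase that comes to -40.4 kcal/mol.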